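On seeing the two molecules, the forecaster thought of a hydrogen transfer running round a ring of atoms. It reasoned that the carbon at the middle of the cumulated double bonds would attack the carbonyl carbon of the acid. It pictured a methyl hydrogen passing to the carbonyl oxygen in the same event.

What did the forecaster make of the carbonyl partner? The forecaster judged it a poor one for this kind of reaction. It reasoned that the neighbouring hydroxyl group would stabilise the carbonyl group. It thought that a carbon bearing two hydroxyl groups would be an unstable outcome. The forecaster argued that turning the cumulated double bonds into a conjugated diene would pay some energy back, but it thought that the cost of giving up the carbonyl double bond would weigh heavier.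

What followed from that for the saddle point? The forecaster concluded that the transition state would be late. It expected the new carbon-carbon contact to have closed in a good way. It expected the hydrogen to sit close to the oxygen.

And for the height of the climb? The forecaster reasoned that a tight cyclic arrangement would be demanded and that both reacting carbon centres would have to rehybridise. It thought that the two methyl groups would help the attacking carbon somewhat. It saw no group on the carbonyl partner that could bring the barrier down, so it expected a high one.

Now the structures themselves, with their labels. For the names used from here on, partner A is `C=[C:6]=[C:9](C)[CH3:2]`, which bears C2, H2, C6 and C9, and partner B is `C[C:1](=[O:7])O`, which bears C1 and O7. Written out with labels, the step is `C[C:1](O)=[O:7].C=[C:6]=[C:9](C)[CH3:2]>>C=[C:6]([C:1](C)(O)[OH:7])[C:9](C)=[CH2:2]`. Two bonds form, C1-C6 and O7-H2. One bond, C2-H2, breaks. C9-C6 drops to a single bond, C2-C9 rises to a double bond, and C1-O7 drops to a single bond. At the transition state the reacting atoms C1, O7, H2, C2, C9 and C6 form a ring of six atoms. The product is `C=C(C)C(=C)C(C)(O)O`.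

How close have the two carbon atoms come? The optimised saddle point has C1-C6 at 2.05 Å at the transition state. On this distance, the forecast of 2.05 Å for C1-C6 came out exactly right, which counts as a hit. Once the path has run to its end, the calculation finds C1-C6 at 1.54 Å at the product end of the path.

Where does the hydrogen stand between its two neighbours? In the same structure one meets O7-H2 at 1.28 Å at the transition state and C2-H2 at 1.33 Å. The forecast of 1.30 Å for O7-H2 came out 0.02 Å too long, which counts as a hit.

How far has each bond changed at that point? A word on terms is needed here: by bond order is meant the Wiberg bond order in the IAO basis, by charge the IAO charge, at B3LYP-D3(BJ)/def2-SVP. On that scale, C1-C6 has covered 46% of the way to its product bond order at the transition state, and O7-H2 has covered 45% of the way to its product bond order. For the bond that is given up, C2-H2 has covered 51% of the way to its product bond order. Over the set, the three forming and breaking bonds have made 47% of their change in bond order on average. Regarding the place of the saddle point on the path, the blind forecast that the transition state would be late does not hold: the saddle point is central.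

Does charge pass between the two molecules on the way? According to the calculation, partner A has given up 0.16 e of charge at the transition state.

How high is the climb? The convention comes before the number: unless something else is named, an energy here is an electronic energy at ωB97M-V/def2-TZVP on geometries from B3LYP-D3(BJ)/def2-SVP in the gas phase, and a barrier is counted from the complex of the two partners. The computed path has a -4.6 kcal/mol reaction energy in electronic energy between the minima at the two ends of the path at ωB97M-V/def2-TZVP//B3LYP-D3(BJ)/def2-SVP in the gas phase. At this level the step runs downhill between those minima, so the guess that the cost of giving up the carbonyl double bond would weigh heavier does not hold. The climb itself comes out as a barrier of 46.0 kcal/mol in electronic energy above the complex of the two partners at ωB97M-V/def2-TZVP//B3LYP-D3(BJ)/def2-SVP in the gas phase. Against that value, the blind forecast of 38.0 kcal/mol for the barrier in electronic energy above the complex of the two partners at ωB97M-V/def2-TZVP//B3LYP-D3(BJ)/def2-SVP in the gas phase came out 8.0 kcal/mol too low.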